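`C[C:3]([CH3:7])=[CH:5][CH-:9][N+:6]#[C:10]c1c(F)c(F)c(F)c(F)c1F`

H7-C10 and H7-C7 are the bonds to be made and broken in `C[C:3]([CH3:7])=[CH:5][CH-:9][N+:6]#[C:10]c1c(F)c(F)c(F)c(F)c1F>>C[C:3](=[CH2:7])/[CH:5]=[CH:9]\[N:6]=[CH:10]\c1c(F)c(F)c(F)c(F)c1F`. The step drawn here, read from left to right, is a [1,6] shift of hydrogen from a methyl group, cis to the dipole on the far carbon of the vinyl group, to the nitrile carbon of a C-vinyl nitrile ylide, giving a 2-azatriene.

What does the reactant hold at its reacting atoms? It is neutral overall, with a formal negative charge on C9 and a formal positive charge on N6. A single bond joins N6 to C9, and a triple bond joins N6 to C10. C10 carries a pentafluorophenyl ring and bears no hydrogen. C9 and C5 each carry one hydrogen, with a single bond between them. C5 is double-bonded to C3, and C3 carries two methyl groups. One of these is C7, and H7 is among its three hydrogens.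

Which atom changes partner? That atom is H7: H7-C7 breaks and H7-C10 forms.

What becomes of the carbon chain from C7 to C9? In the same step, C7-C3 rises to a double bond, C3-C5 drops to a single bond, and C5-C9 rises to a double bond.

What is new in the product? C7 is now a methylene end. C10 bears the former H7 beside the pentafluorophenyl ring and is double-bonded to N6, and the formal charges on C9 and N6 are gone.

Measured from the reactant at its lowest located minimum, the two barriers share one level, B3LYP-D3(BJ)/def2-SVP in the gas phase, which also gave geometries and harmonic frequencies; in this class one molecule passes through the saddle point. Zero-point energy is what a molecule's vibrations keep at absolute zero; a barrier takes in its change from starting point to saddle point. A barrier of 10.9 kcal/mol with zero-point energy stands beside this step's electronic barrier of 13.1 kcal/mol: the correction is -2.2 kcal/mol. Four in five of 166 counted steps of the class show a correction from -2.5 kcal/mol to -2.0 kcal/mol, median -2.2 kcal/mol; this step's correction lies inside that range. Expect a further step's barrier with zero-point energy to be its electronic barrier less 2.2 kcal/mol, with a margin of 0.3 kcal/mol, as in at least four of five counted steps of the class. For this step the median correction gives 10.9 kcal/mol, the computed barrier 10.9 kcal/mol: a gap of 0.0 kcal/mol, inside the margin.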